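`CN(C)C(=O)[C:9]1=[CH:4][C@@H:5](C)[C:2](=[O:6])[CH2:7]1`

The bonds to break are C5-C2 and C7-C2, in the step `CN(C)C(=O)[C:9]1=[CH:4][C@@H:5](C)[C:2](=[O:6])[CH2:7]1>>CN(C)C(=O)[C:9](/[CH:4]=[CH:5]/C)=[CH2:7].[C-:2]#[O+:6]`. As drawn, from left to right, this step is a cheletropic loss of carbon monoxide from a cyclic ketone to a diene.

Reading the drawing the way I read any ring on a route plan, I count five ring atoms: C2, C5, C4, C9 and C7. C2 is the carbonyl carbon and carries O6, and its two ring neighbours are C5 and C7. C5 carries a methyl group, and C9 carries the dimethylamide group. Once C2 has gone, the ring is open and the remaining carbons have to rearrange their double bonds. C5-C4 rises to a double bond, C9-C7 rises to a double bond, and C4-C9 drops to a single bond. C2 leaves with O6, and C2-O6 rises to a triple bond.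

The saddle point and the minima on both sides were optimised at B3LYP-D3(BJ)/def2-SVP. Each of the other levels here is a single-point energy on those structures. That leaves a chemist with three plain questions. How high is the pass for losing carbon monoxide from this ring? How much does that figure depend on the level chosen? What does the whole change cost once the two products have separated?

What follows is electronic energy at B3LYP-D3(BJ)/def2-SVP in the gas phase wherever nothing else is named, with each barrier counted from the reactant at its lowest located minimum. Taking carbon monoxide out of this ketone costs a 50.2 kcal/mol barrier in electronic energy above the reactant at its lowest located minimum at B3LYP-D3(BJ)/def2-SVP in the gas phase. Next comes a 46.4 kcal/mol barrier in electronic energy above the reactant at its lowest located minimum at B3LYP-D3(BJ)/def2-TZVP//B3LYP-D3(BJ)/def2-SVP in the gas phase. A third figure for this saddle point is a 57.0 kcal/mol barrier in electronic energy above the reactant at its lowest located minimum at PBE0-D3(BJ)/def2-SVP//B3LYP-D3(BJ)/def2-SVP in the gas phase. The fourth is a 54.5 kcal/mol barrier in electronic energy above the reactant at its lowest located minimum at ωB97X-D/def2-TZVP//B3LYP-D3(BJ)/def2-SVP in the gas phase.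

Now the far end of the step, where the diene `C=C(/C=C/C)C(=O)N(C)C` and carbon monoxide `[C-]#[O+]` stand apart. For that pair and the ketone, the calculation has a reaction energy in electronic energy between the separate, relaxed molecules of the two sides at B3LYP-D3(BJ)/def2-SVP in the gas phase that comes to 28.9 kcal/mol. Beside it stands a reaction energy in electronic energy between the separate, relaxed molecules of the two sides at B3LYP-D3(BJ)/def2-TZVP//B3LYP-D3(BJ)/def2-SVP in the gas phase that comes to 21.9 kcal/mol. The third entry is a reaction energy in electronic energy between the separate, relaxed molecules of the two sides at PBE0-D3(BJ)/def2-SVP//B3LYP-D3(BJ)/def2-SVP in the gas phase that comes to 39.1 kcal/mol. The fourth is a reaction energy in electronic energy between the separate, relaxed molecules of the two sides at ωB97X-D/def2-TZVP//B3LYP-D3(BJ)/def2-SVP in the gas phase that comes to 26.4 kcal/mol.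

Back to the pass itself: how far does each of the other levels lie from the level of the geometry? Going from B3LYP-D3(BJ)/def2-SVP to B3LYP-D3(BJ)/def2-TZVP//B3LYP-D3(BJ)/def2-SVP, in electronic energy in the gas phase, lowers the barrier, counted from the reactant at its lowest located minimum, by 3.8 kcal/mol. In the second case, going from B3LYP-D3(BJ)/def2-SVP to PBE0-D3(BJ)/def2-SVP//B3LYP-D3(BJ)/def2-SVP, in electronic energy in the gas phase, raises the barrier, counted from the reactant at its lowest located minimum, by 6.9 kcal/mol. In the third case, going from B3LYP-D3(BJ)/def2-SVP to ωB97X-D/def2-TZVP//B3LYP-D3(BJ)/def2-SVP, in electronic energy in the gas phase, raises the barrier, counted from the reactant at its lowest located minimum, by 4.3 kcal/mol.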